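As drawn, `C1CC1[C:6](/[CH:4]=[CH:8]\[CH3:5])=[O:3]>>C1CC1/[C:6](=[CH:4]/[CH:8]=[CH2:5])[OH:3]` starts from a ketone whose carbonyl carbon C6 bears a cyclopropyl ring, the oxygen O3 and the alkene carbon C4; C4 is double-bonded to C8, and C8 carries the methyl carbon C5. The second member, `[CH3:5]/[CH:8]=[CH:4]\[C:6](=[O:3])c1ccc([N+](=O)[O-])cc1`, has the same chain and carbonyl, with a 4-nitrophenyl group on C6 in place of the cyclopropyl ring. H5 moves from C5 to O3: H5-C5 breaks and H5-O3 forms. C5-C8 rises to a double bond, C8-C4 drops to a single bond, C4-C6 rises to a double bond and C6-O3 drops to a single bond. The group that varies stands on C6, an atom next to O3, and O3 is the atom that takes up H5.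

The forecaster reasoned that the 4-nitrophenyl ring would pull density away from O3 and make it a poorer acceptor of the hydrogen. It also expected that ring to stabilize the starting ketone through conjugation. The cyclopropyl group was thought to enrich O3 and to make it more receptive. The forecaster judged that a donor on C6 would suit the product better than a withdrawing ring. The forecaster concluded that the cyclopropyl member would have the lower barrier. It reasoned that a group acting through conjugation from one bond away would leave a clear but moderate gap.

Unless something else is named, an energy here is an electronic energy at ωB97M-V/def2-TZVP on geometries from B3LYP-D3(BJ)/def2-SVP in the gas phase and a barrier is counted from the reactant at its lowest located minimum. The blind forecast that the cyclopropyl member would have the lower barrier does not hold: the barrier in electronic energy above the reactant at its lowest located minimum at ωB97M-V/def2-TZVP//B3LYP-D3(BJ)/def2-SVP in the gas phase for the 4-nitrophenyl member, 30.0 kcal/mol, is lower than that for the cyclopropyl member, 31.1 kcal/mol. For the size of the gap, the blind forecast of 2.0 kcal/mol for the gap by which the cyclopropyl member would lie below the other, both barriers taken in electronic energy above the reactant at its lowest located minimum at ωB97M-V/def2-TZVP//B3LYP-D3(BJ)/def2-SVP in the gas phase, came out 3.1 kcal/mol too large. From one member to the other, the barrier in electronic energy above the reactant at its lowest located minimum at ωB97M-V/def2-TZVP//B3LYP-D3(BJ)/def2-SVP in the gas phase of the cyclopropyl member lies 1.1 kcal/mol above that of the 4-nitrophenyl member.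

What do the two transition states look like? For this question, by bond order is meant the Wiberg bond order in the IAO basis, by charge the IAO charge, at B3LYP-D3(BJ)/def2-SVP. The group stands on C6, next to O3. The bond to ask about is then H5-O3, and with it H5-C5. At the transition state of the cyclopropyl member, H5-C5 and H5-O3 are about equally far along; H5-C5 and H5-O3 are about equally far along at the transition state of the 4-nitrophenyl member. The transition state is central in both members. Across the pair, the two members are about the same in the mean share of their change in bond order that the two forming and breaking bonds have made, the charge on H5, the charge on C5, the charge on O3 and the synchronicity, all at the transition state.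

The step ends in `C=C/C=C(\O)C1CC1` and `C=C/C=C(\O)c1ccc([N+](=O)[O-])cc1`. For these two products, the reaction energy in electronic energy between the reactant and the product, each at its lowest located minimum at ωB97M-V/def2-TZVP//B3LYP-D3(BJ)/def2-SVP in the gas phase for the 4-nitrophenyl member, 8.9 kcal/mol, is lower than that for the cyclopropyl member, 11.7 kcal/mol. By the reaction energies at this level, the forecaster's guess that a donor on C6 would suit the product better does not hold. A second pair of barriers stands beside the first. The barrier in electronic energy above the reactant at its lowest located minimum at B3LYP-D3(BJ)/def2-SVP in the gas phase for the 4-nitrophenyl member, 26.9 kcal/mol, is lower than that for the cyclopropyl member, 28.4 kcal/mol.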